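Before any number, what does the drawing itself fix? The ring compound `[CH2:5]=[N+:9]1CCC(=O)[N-:4]1` has two reactive ends. N9 bears the formal positive charge and holds the methylene carbon C5 by a double bond, while N4 bears the formal negative charge and is bonded to the carbonyl carbon of the ring. The two alkynes are `C[C:1]#[C:7]Br`, the bromo member, and `C[C:1]#[C:7]CC`, the ethyl member. In both, C1 carries a methyl group. C7 carries bromine in the one and an ethyl group in the other. The reaction, drawn for the bromo member, is `O=C1CC[N+:9](=[CH2:5])[N-:4]1.C[C:1]#[C:7]Br>>C[C:1]1=[C:7](Br)[CH2:5][N:9]2CCC(=O)[N:4]21`. C5-C7 forms, and N4-C1 forms. The one change stands directly on an atom that gains a bond.

What should that change do? From the structures one would expect two alkyl groups on the triple bond to push electron density into it and raise its empty orbital. The forecaster reasoned that bromine on C7 would withdraw electrons and lower that orbital. It reasoned that C7 would then be the more electrophilic carbon, ready for attack by C5. The forecaster concluded that the bromo member should have the lower barrier, and it guessed a definite size for the gap.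

The level is ωB97M-V/def2-TZVP//B3LYP-D3(BJ)/def2-SVP in the gas phase, the energies are given in electronic energy and a barrier is counted from the separated molecules, unless something else is named. On the order of the two barriers, the blind forecast that the bromo member would have the lower barrier holds: the barrier in electronic energy above the separated molecules at ωB97M-V/def2-TZVP//B3LYP-D3(BJ)/def2-SVP in the gas phase for the bromo member, 8.6 kcal/mol, is lower than that for the ethyl member, 10.9 kcal/mol. The size of the gap: the blind forecast of 4.0 kcal/mol for the gap by which the bromo member would lie below the other, both barriers taken in electronic energy above the separated molecules at ωB97M-V/def2-TZVP//B3LYP-D3(BJ)/def2-SVP in the gas phase, came out 1.7 kcal/mol too large, which counts as a hit. The barrier in electronic energy above the separated molecules at ωB97M-V/def2-TZVP//B3LYP-D3(BJ)/def2-SVP in the gas phase of the bromo member lies 2.3 kcal/mol below that of the ethyl member.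

What has to be known next is how each saddle point is built. The group stands on C7. The next bond to ask about is C5-C7, the one that closes on that atom. How long is it in each optimised structure? C5-C7 at the transition state of the bromo member, 2.18 Å, is longer than that bond at the transition state of the ethyl member, 2.13 Å. And N4-C1, at the carbon that carries methyl in both members? N4-C1 at the transition state of the ethyl member, 2.40 Å, is shorter than that bond at the transition state of the bromo member, 2.44 Å.

Lengths alone leave the distribution of charge open, and the atom bearing the change deserves a direct check. The charges are IAO charges and the bond orders are of Wiberg's kind, in the IAO basis, at B3LYP-D3(BJ)/def2-SVP. The charge on C7 at the transition state of the ethyl member, -0.11 e, is more positive than that at the transition state of the bromo member, -0.24 e. Do the remaining reacting atoms differ as well? The two members are about the same in the charge on C5, the charge on N4 and the charge on C1, all at the transition state.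

Where on the path does each saddle point stand? The transition state is early in both members. And where does the step end? The reaction energy in electronic energy between the separate, relaxed molecules of the two sides at ωB97M-V/def2-TZVP//B3LYP-D3(BJ)/def2-SVP in the gas phase for the bromo member, -64.7 kcal/mol, is lower than that for the ethyl member, -58.1 kcal/mol.

A careful reader will also ask how the barriers look at the level of the geometries. The barrier in electronic energy above the separated molecules at B3LYP-D3(BJ)/def2-SVP in the gas phase for the ethyl member, 6.1 kcal/mol, is higher than that for the bromo member, 3.8 kcal/mol.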